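Note to self on this pair. Both reactants are five-membered rings with a sulfonyl sulfur in the ring and one carbon-carbon double bond. The tert-butyl member is `CC(C)(C)[C@@H]1C=CCS1(=O)=O`, the 4-acetylphenyl member is `CC(=O)c1ccc([C@@H]2C=CCS2(=O)=O)cc1`, and the rest of the two molecules is the same. With labels, the 4-acetylphenyl case runs `CC(=O)c1ccc([C@@H:4]2[CH:9]=[CH:1][CH2:3][S:7]2(=O)=O)cc1>>CC(=O)c1ccc(/[CH:4]=[CH:9]/[CH:1]=[CH2:3])cc1.O=[S:7]=O`.

Going atom by atom: S7 is bonded to C3 and C4. C4 carries the varied group, C3 is a plain methylene, and the double bond sits between C9 and C1. C4-S7 breaks. C3-S7 breaks in the same step, and sulfur dioxide leaves. C4-C9 rises to a double bond, C1-C3 rises to a double bond, and C9-C1 drops to a single bond. So the change sits directly on an atom that loses a bond.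

From the structures one would expect C4 to lose its tetrahedral character on the way to the transition state. The forecaster reasoned that a group able to conjugate with the developing diene should stabilize the transition state more than the reactant. It expected the 4-acetylphenyl group to do this, with the acetyl group extending the delocalization. The tert-butyl group was thought to offer no such conjugation. The forecaster concluded that the 4-acetylphenyl member should have the lower barrier, and that a definite gap should separate the two.

Energies are given in electronic energy at ωB97M-V/def2-TZVP//B3LYP-D3(BJ)/def2-SVP in the gas phase, unless something else is named, and a barrier is counted from the reactant at its lowest located minimum. The blind forecast that the 4-acetylphenyl member would have the lower barrier holds: the barrier in electronic energy above the reactant at its lowest located minimum at ωB97M-V/def2-TZVP//B3LYP-D3(BJ)/def2-SVP in the gas phase for the 4-acetylphenyl member, 29.4 kcal/mol, is lower than that for the tert-butyl member, 31.0 kcal/mol. On the size of the gap, the blind forecast of 3.0 kcal/mol for the gap by which the 4-acetylphenyl member would lie below the other, both barriers taken in electronic energy above the reactant at its lowest located minimum at ωB97M-V/def2-TZVP//B3LYP-D3(BJ)/def2-SVP in the gas phase, came out 1.4 kcal/mol too large, which counts as a hit. The barrier in electronic energy above the reactant at its lowest located minimum at ωB97M-V/def2-TZVP//B3LYP-D3(BJ)/def2-SVP in the gas phase of the 4-acetylphenyl member lies 1.6 kcal/mol below that of the tert-butyl member.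

Now the two transition states, one bond at a time. By bond order is meant the Wiberg bond order in the IAO basis, at B3LYP-D3(BJ)/def2-SVP. The varied group stands on C4. The bond to open with is C4-S7, and beside it the mean of the two breaking bonds. The two members are about the same in the mean share of their change in bond order that the two breaking bonds have made and the share of its change in bond order that C4-S7 has made, all at the transition state.

Then C3-S7, the bond at the methylene end of the ring. The share of its change in bond order that C3-S7 has made at the transition state of the tert-butyl member, 54%, is larger than that at the transition state of the 4-acetylphenyl member, 46%. Within the tert-butyl member, at the transition state of the tert-butyl member, C4-S7 and C3-S7 are about equally far along.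

How evenly do the two carbon-sulfur bonds break in each member? The synchronicity at the transition state of the tert-butyl member, 0.96, is larger than that at the transition state of the 4-acetylphenyl member, 0.85.

And where does the saddle point sit between the two ends of the step? The transition state is central in both members.

Now the products' side of the step, the diene plus sulfur dioxide. The reaction energy in electronic energy between the separate, relaxed molecules of the two sides at ωB97M-V/def2-TZVP//B3LYP-D3(BJ)/def2-SVP in the gas phase for the tert-butyl member, 16.0 kcal/mol, is higher than that for the 4-acetylphenyl member, 13.3 kcal/mol.

A final pair of barriers to keep beside those above: the barrier in electronic energy above the reactant at its lowest located minimum at B3LYP-D3(BJ)/def2-SVP in the gas phase for the tert-butyl member, 18.3 kcal/mol, is higher than that for the 4-acetylphenyl member, 15.7 kcal/mol.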